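In `CC(C)C/[CH:7]=[CH:9]/[O:4][CH2:6]/[CH:2]=[CH:5]\C` the oxygen O4 links two unsaturated arms. On one side it is bonded to C9 of a vinyl ether unit whose other carbon, C7, carries an isobutyl group. On the other side it is bonded to the methylene carbon C6, which is joined to the alkene C2-C5, and C5 bears a methyl group. The chain C7, C9, O4, C6, C2, C5 therefore places the two substituted alkene carbons at its ends. In the product `CC(C)C[C@@H:7]([C@@H:5](C)[CH:2]=[CH2:6])[CH:9]=[O:4]` these ends are joined. The bond C7-C5 forms and the bond O4-C6 breaks. C9-O4 rises to a double bond, giving the aldehyde group, and C6-C2 rises to a double bond, giving the terminal vinyl group. C7-C9 drops to a single bond, and C2-C5 drops to a single bond. Both C7 and C5 become stereocentres, one carrying the isobutyl group and the other the methyl group. At the saddle point the reacting atoms form a ring of six atoms in a chair shape. The saddle point and the minima on both sides were optimised at B3LYP-D3(BJ)/def2-SVP in the gas phase, and every other level enters as a single point on those structures. How high is the barrier of this step, and by how much does the number differ when the level is changed? A convention comes before any energy: barriers are counted from the reactant at its lowest located minimum; unless something else is named they are given in electronic energy, in the gas phase, at B3LYP-D3(BJ)/def2-SVP. The shifts are taken with the geometry's own level as the start. With the other basis set, going from B3LYP-D3(BJ)/def2-SVP to B3LYP-D3(BJ)/6-31G(d)//B3LYP-D3(BJ)/def2-SVP, in electronic energy in the gas phase, lowers the barrier, counted from the reactant at its lowest located minimum, by 1.5 kcal/mol. For the second group of levels, going from B3LYP-D3(BJ)/def2-SVP to ωB97X-D/6-311+G(d,p)//B3LYP-D3(BJ)/def2-SVP, in electronic energy in the gas phase, raises the barrier, counted from the reactant at its lowest located minimum, by 4.4 kcal/mol. Likewise, going from B3LYP-D3(BJ)/def2-SVP to ωB97X-D/def2-SVP//B3LYP-D3(BJ)/def2-SVP, in electronic energy in the gas phase, raises the barrier, counted from the reactant at its lowest located minimum, by 6.9 kcal/mol. Now the barriers themselves, beginning with the geometry's own level, where the optimised structures yield a barrier in electronic energy above the reactant at its lowest located minimum at B3LYP-D3(BJ)/def2-SVP in the gas phase that comes to 26.5 kcal/mol. The first single point gives a barrier in electronic energy above the reactant at its lowest located minimum at B3LYP-D3(BJ)/6-31G(d)//B3LYP-D3(BJ)/def2-SVP in the gas phase that comes to 25.0 kcal/mol. Next comes a barrier in electronic energy above the reactant at its lowest located minimum at ωB97X-D/6-311+G(d,p)//B3LYP-D3(BJ)/def2-SVP in the gas phase that comes to 30.9 kcal/mol. The remaining single point has a barrier in electronic energy above the reactant at its lowest located minimum at ωB97X-D/def2-SVP//B3LYP-D3(BJ)/def2-SVP in the gas phase that comes to 33.4 kcal/mol.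

What does the step release between reactant and product? The geometry's own level finds a -14.6 kcal/mol reaction energy in electronic energy between the separate, relaxed molecules of the two sides at B3LYP-D3(BJ)/def2-SVP in the gas phase. With the other basis set the result is a -15.3 kcal/mol reaction energy in electronic energy between the separate, relaxed molecules of the two sides at B3LYP-D3(BJ)/6-31G(d)//B3LYP-D3(BJ)/def2-SVP in the gas phase. The third entry is a -18.3 kcal/mol reaction energy in electronic energy between the separate, relaxed molecules of the two sides at ωB97X-D/6-311+G(d,p)//B3LYP-D3(BJ)/def2-SVP in the gas phase. The series closes with a -16.7 kcal/mol reaction energy in electronic energy between the separate, relaxed molecules of the two sides at ωB97X-D/def2-SVP//B3LYP-D3(BJ)/def2-SVP in the gas phase.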